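Note to self, the pair: `CC(=O)OC[C@:1]1(C(F)(F)F)[CH2:3][C:4](=O)[O:5]1>>CC(=O)OC[C:1](C(F)(F)F)=[O:5].O=[C:4]=[CH2:3]` and `O=[C:4]1[CH2:3][C@@:1](c2cccnc2)(C(F)(F)F)[O:5]1>>O=[C:4]=[CH2:3].FC(F)(F)[C:1](c1cccnc1)=[O:5]`.

The pair shown is made of two reactions of a single class: from left to right as drawn, a [2+2] cycloreversion of a beta-lactone to a ketene and a carbonyl compound each time.

Same in the acetoxymethyl member and the 3-pyridyl member: the left-hand side is one molecule, a four-membered lactone ring bearing a trifluoromethyl group, and the right-hand side is two molecules, ketene and a trifluoromethyl ketone. The ring is C1 bonded to C3, C3 to C4, C4 to O5 and O5 to C1. C4 is the carbonyl carbon, and C1 carries the trifluoromethyl group.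

Two bonds break, the same two in both members: C3-C1 and O5-C4. The ring is gone on the right-hand side: C3 and C4 stand in ketene, C1 and O5 in the ketone. C3-C4 rises to a double bond. C1-O5 rises to a double bond, the carbonyl of the ketone. No two atoms that are unbonded on the left-hand side are bonded on the right-hand side.

The one group that is changed is the other substituent on C1. In the acetoxymethyl member it is joined to C1 through its methylene carbon, with the ester further off. In the 3-pyridyl member it is joined to C1 through a ring carbon, with the ring nitrogen further off. On the left-hand side the group sits on the ring atom C1, on the right-hand side on the carbonyl carbon C1 of the ketone: in each case directly on an atom whose bonds change.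

The structures of reactants and products were optimised once, at B3LYP-D3(BJ)/def2-SVP, and their harmonic frequencies come from that level too; neither the level nor the medium changes: each number is a reaction energy at B3LYP-D3(BJ)/def2-SVP in the gas phase; both reaction energies are defined alike: the difference between the separate, relaxed molecules of the two sides, with the left-hand side subtracted; a difference of 1.0 kcal/mol or less is too close to call; above that, the lower reaction energy is the more negative or less positive one; the conditions behind a free energy are an ideal gas at 1 atm for each molecule, and 298.15 K; where one molecule becomes two, vibration is traded for the free motion of a further molecule, and the entropy so gained puts the reaction energy in free energy below the electronic one.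

For the reaction energy in electronic energy the calculation returns 36.4 kcal/mol for the acetoxymethyl member and 31.2 kcal/mol for the 3-pyridyl member: a difference of 5.2 kcal/mol, and the 3-pyridyl member lies lower.

In free energy the acetoxymethyl member shows a reaction energy of 18.5 kcal/mol, the 3-pyridyl member one of 14.0 kcal/mol; the 3-pyridyl member's reaction energy is the lower of the two, by 4.5 kcal/mol.

The difference, the 3-pyridyl member's reaction energy less the acetoxymethyl member's, is what a formal exchange would cost or give: the 3-pyridyl member's reaction forwards together with the acetoxymethyl member's backwards.

As the kind of energy changes, the acetoxymethyl member's reaction energy shifts by -17.9 kcal/mol, the 3-pyridyl member's by -17.2 kcal/mol: the difference goes from -5.2 kcal/mol to -4.5 kcal/mol, a change of 0.7 kcal/mol.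

Within the class (170 counted pairs from 138 reactions), signs aside, the median is 17.6 kcal/mol for a reaction energy's shift and 0.6 kcal/mol for a difference's change, and 1.1 kcal/mol bounds the change in eight pairs out of ten; ranking is possible in electronic energy for 136 pairs: in free energy the ranking comes out the same in 124, opposite in none, too close to call in 12; this pair is part of that count.

If a further pair from the class is to be judged, take the difference in free energy to be its value in electronic energy: within 1.1 kcal/mol of that value eight times out of ten; of the 136 ranked pairs the ranking survives in 124; the 0.6 kcal/mol of a difference compares with 17.6 kcal/mol for a reaction energy on its own: at least double; the 1.1 kcal/mol reflects how the differences scatter, not how accurate the harmonic treatment is.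

This pair: a change of 0.7 kcal/mol in the difference, within the 1.1 kcal/mol that covers eight pairs in ten; in electronic energy as in free energy, the lower reaction energy belongs to the 3-pyridyl member.

How often such an estimate holds was counted on some computed cases of the class; for further cases it may hold less often.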